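The forecaster could see structures and nothing computed: the drawing, the bonds that change, the level and the medium. It could see no energy, no length and no charge of the calculation.

The step as drawn is `O=c1o[cH:9][cH:8][cH:6][cH:2]1.CO/[CH:4]=[CH:5]\C>>CO[C@@H:4]1[C@H:9]2OC(=O)[C@H:2]([CH:6]=[CH:8]2)[C@@H:5]1C`.

The step drawn here, read from left to right, is a Diels-Alder reaction of a 2-pyrone with an alkene.

Partner A is `O=c1[cH:2][cH:6][cH:8][cH:9]o1`, which bears C2, C6, C8 and C9, and partner B is `C/[CH:5]=[CH:4]\OC`, which bears C4 and C5.

What can be read off the drawing? Partner A is a six-membered ring with one ring oxygen. Its carbonyl carbon stands between that oxygen and C2, while C9 is bonded to the ring oxygen. In partner B, C4 carries the methoxy group and C5 carries the methyl group. Two new bonds form, C2-C5 and C9-C4. C5-C4 drops to a single bond, and C6-C8 rises to a double bond.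

How far should each new bond have come at the saddle point? The forecaster reasoned that the ring carbonyl would drain density from the ring, above all from C2, but was mistaken about the site: conjugation with the carbonyl drains C6 and C9 instead. It reasoned that the methoxy group would push density into the alkene and place the largest share on C5. The forecaster expected first contact between C2 and C5, with C2-C5 clearly the more advanced bond. The forecaster mistakenly thought C9 the less electrophilic end of the ring, though C9 is in fact more electrophilic than C2. It thought C4 the less nucleophilic end of the alkene. The forecaster expected C9-C4 to lag and to stay considerably longer.

What should the climb cost, and where should the saddle point stand? The forecaster judged the lost delocalisation of the ring to be the main penalty. It reasoned that the donor-acceptor match would repay part of that penalty. The forecaster pictured bonds of intermediate length and a ring only partly pyramidalised. It concluded that the transition state would be central.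

Now the calculation, beginning with the geometry of the saddle point. The optimised structure has a C2-C5 distance of 2.20 Å at the transition state. The forecast of 2.15 Å for C2-C5 was 0.05 Å too short, which counts as a hit.

The second new bond comes next, and here the calculation finds a C9-C4 distance of 2.20 Å. The forecast of 2.45 Å for C9-C4 was 0.25 Å too long.

For scale, the path ends with a C2-C5 distance of 1.57 Å at the product end of the path and a C9-C4 distance of 1.56 Å.

How far have the bonds come at the saddle point? For this question, the bond orders are of Wiberg's kind, in the IAO basis and the charges are IAO charges, at B3LYP-D3(BJ)/def2-SVP. The structure carries a bond order of 0.39 for C2-C5 at the transition state and a bond order of 0.37 for C9-C4. C2-C5 has made 41% of its change in bond order, and C9-C4 has made 39% of its change in bond order. On average the two forming bonds stand at 40% of their change in bond order. The blind forecast that the transition state would be central holds: the saddle point is central.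

Does the path break into parts? The path has a single stage, and along the path C2-C5 and C9-C4 change together. The pair of new bonds shows a synchronicity of 0.98 at the transition state.

What happens meanwhile to the bonds already present? The ring of partner A shows a bond order of 1.48 for C6-C8 at the transition state, a bond order of 1.35 for C2-C6 and a bond order of 1.35 for C8-C9. Partner B shows a bond order of 1.39 for C5-C4.

Which way does charge move between the partners? Partner B has given up 0.12 e of charge at the transition state, and partner A has taken up 0.12 e of charge at the transition state. The orbitals of the separate partners stand beside this: the gap from the HOMO of partner B to the LUMO of partner A at B3LYP-D3(BJ)/def2-SVP, 3.9 eV, is smaller than the gap from the HOMO of partner A to the LUMO of partner B at B3LYP-D3(BJ)/def2-SVP, 7.6 eV.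

That leaves the energy. What follows is electronic energy at B3LYP-D3(BJ)/def2-TZVP on geometries from B3LYP-D3(BJ)/def2-SVP in the gas phase, with each barrier counted from the separated molecules, wherever nothing else is named.

The cost of the saddle point divides into distortion of each partner and interaction between them. The 22.2 kcal/mol of electronic energy to distort partner A, the 14.1 kcal/mol of electronic energy to distort partner B and the electronic interaction energy of -19.6 kcal/mol between them add up to the barrier of 16.7 kcal/mol in electronic energy above the separated molecules at B3LYP-D3(BJ)/def2-SVP in the gas phase. Of the two partners, the electronic distortion energy of partner B at B3LYP-D3(BJ)/def2-SVP in the gas phase, 14.1 kcal/mol, is smaller than that of partner A, 22.2 kcal/mol.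

The step as a whole comes to a -15.7 kcal/mol reaction energy between the separate, relaxed molecules of the two sides, in electronic energy at B3LYP-D3(BJ)/def2-TZVP//B3LYP-D3(BJ)/def2-SVP in the gas phase.

The height of the saddle point itself comes out as a 21.1 kcal/mol barrier above the separated molecules, in electronic energy at B3LYP-D3(BJ)/def2-TZVP//B3LYP-D3(BJ)/def2-SVP in the gas phase. The blind forecast of 22.0 kcal/mol for the barrier in electronic energy above the separated molecules at B3LYP-D3(BJ)/def2-TZVP//B3LYP-D3(BJ)/def2-SVP in the gas phase was 0.9 kcal/mol too high, which counts as a hit. For steps of this kind the more reliable ωB97M-V/def2-TZVP puts the reaction energy about 12 kcal/mol lower than B3LYP-D3(BJ)/def2-TZVP does, which would make it about -28 kcal/mol for this step. ωB97M-V/def2-TZVP also gives this step a barrier of 21.3 kcal/mol.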